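Look with me at the ring of atoms in which the bonds change. The diene `Br/[CH:4]=[CH:6]/[CH:3]=[CH2:5]` offers C4, C6, C3 and C5; the acrylamide `CNC(=O)[CH:7]=[CH2:1]` offers C7 and C1. At the transition state these reacting atoms form a ring of six, in the exo arrangement with the diene s-cis. What happens in that ring? C5-C7 forms and C4-C1 forms. C3-C6 rises to a double bond. C5-C3 drops to a single bond, C6-C4 drops to a single bond, and C7-C1 drops to a single bond. What you get is `CNC(=O)[C@H:7]1[CH2:5][CH:3]=[CH:6][C@H:4](Br)[CH2:1]1`, a cyclohexene that carries bromine on C4 and the amide group on C7.

Now you ask me how high the barrier is. Which barrier do you mean? In which kind of energy, and counted from where? There is one saddle point, and still several numbers belong to it. We need a convention to begin with: the level is ωB97M-V/def2-TZVP//B3LYP-D3(BJ)/def2-SVP in the gas phase and the energies are given in electronic energy, unless something else is named; a barrier is counted from the separated molecules.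

In that convention the computed result is a barrier of 17.1 kcal/mol in electronic energy above the separated molecules at ωB97M-V/def2-TZVP//B3LYP-D3(BJ)/def2-SVP in the gas phase.

Let us walk through the kinds of energy. Zero-point energy is the vibrational energy that a molecule keeps even in its lowest vibrational state. With it included you have a barrier of 19.1 kcal/mol in electronic energy with zero-point energy above the separated molecules at ωB97M-V/def2-TZVP//B3LYP-D3(BJ)/def2-SVP in the gas phase. What does enthalpy do? On the geometry's own level, going from electronic energy to enthalpy at B3LYP-D3(BJ)/def2-SVP in the gas phase raises the barrier, counted from the separated molecules, by 1.1 kcal/mol. Then comes the step to free energy, and there going from electronic energy to free energy (harmonic, 1 atm) at B3LYP-D3(BJ)/def2-SVP in the gas phase raises the barrier, counted from the separated molecules, by 15.2 kcal/mol. Back on the level of our convention, this kind of energy comes out as a barrier of 32.3 kcal/mol in free energy (harmonic, 1 atm) above the separated molecules at ωB97M-V/def2-TZVP//B3LYP-D3(BJ)/def2-SVP in the gas phase. How are the low modes treated? With the other treatment the calculation finds a barrier of 33.0 kcal/mol in free energy (low modes after Grimme, 1 atm) above the separated molecules at ωB97M-V/def2-TZVP//B3LYP-D3(BJ)/def2-SVP in the gas phase. And the standard state? Change it as well and you read a barrier of 31.1 kcal/mol in free energy (low modes after Grimme, 1 M) above the separated molecules at ωB97M-V/def2-TZVP//B3LYP-D3(BJ)/def2-SVP in the gas phase.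

Now the second question: from where do you count? The two partners form a complex on their way to the saddle point, and that complex is a starting point of its own. Counted from it, the same saddle point stands for a barrier of 20.3 kcal/mol in electronic energy above the complex of the two partners at ωB97M-V/def2-TZVP//B3LYP-D3(BJ)/def2-SVP in the gas phase. In free energy, from this same zero, the optimised structures yield a barrier of 23.4 kcal/mol in free energy (low modes after Grimme, 1 M) above the complex of the two partners at ωB97M-V/def2-TZVP//B3LYP-D3(BJ)/def2-SVP in the gas phase. How far apart do the two zeros lie on the level of the geometry? There, counted from the complex of the two partners the barrier in electronic energy at B3LYP-D3(BJ)/def2-SVP in the gas phase is 5.2 kcal/mol higher than counted from the separated molecules. The depth of the complex is no sharp number here: in a double-zeta basis close partners borrow each other's basis functions, and that lowers both the complex and the transition state by a few kcal/mol against the separated molecules.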